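`CC(=O)c1ccc([C:5]#[C:8][CH2:2][O:4][S:7]C)cc1`

Read from the left, a benzene ring with an acetyl group para to the alkyne bears C5, one carbon of the triple bond C5-C8; C8 carries the methylene carbon C2, and C2 carries O4, which is bonded to S7, a sulfur with a methyl group: `CC(=O)c1ccc([C:5]#[C:8][CH2:2][O:4][S:7]C)cc1>>CC(=O)c1ccc([C:5]([S@@:7](C)=[O:4])=[C:8]=[CH2:2])cc1`. As drawn, from left to right, this step is a [2,3]-sigmatropic rearrangement of a propargylic sulfenate to an allenyl sulfoxide. In the reactant, `C[S:7][O:4][CH2:2][C:8]#[C:5]c1ccc(C(C)=O)cc1`, S7 is a divalent sulfur, bonded to O4 and to its methyl carbon. C5 is bonded to the ring and to C8, and C8 carries no hydrogen. The product, `[CH2:2]=[C:8]=[C:5](c1ccc(C(C)=O)cc1)[S@@:7](C)=[O:4]`, is an isomer of the reactant. Its new bond is C5-S7, which joins the two ends of the five-atom chain C5, C8, C2, O4, S7. The bond that is gone is C2-O4. C8-C2 rises to a double bond. O4-S7 rises to a double bond, and O4 is left with S7 as its one partner. C5-C8, triple in the reactant, is drawn double in the product. C8 stands between two double bonds as the central carbon of the allene, with C2 as its methylene end. C5, the other end of the allene, carries the ring and S7. S7 has three partners in the product, namely the methyl carbon, O4 and C5, and it is drawn with a defined configuration, whereas the reactant is drawn with no stereocentre. The energies are electronic, in the gas phase; by reaction energy is meant the difference between the reactant and the product, each at its lowest located minimum; only the level of the energy changes: the geometries are those of B3LYP-D3(BJ)/def2-SVP. At B3LYP-D3(BJ)/def2-SVP this step's reaction energy is 7.5 kcal/mol; at ωB97M-V/def2-TZVP it is -1.9 kcal/mol: a shift of -9.4 kcal/mol; so the reaction energy changes sign with the level. Over 89 counted steps of this class, the same change of level shifts the reaction energy by -7.8 kcal/mol in the median, by -9.2 kcal/mol to -6.7 kcal/mol in eight of ten; this step is among those counted and lies under that span. Given a further step of the class, the reaction energy at ωB97M-V/def2-TZVP is estimated as the one at B3LYP-D3(BJ)/def2-SVP less 7.8 kcal/mol, give or take 1.4 kcal/mol, that span's farthest reach from its median; such a margin covers the move from one level to the other and says nothing of the error left at the second. For this step the rule yields 7.5 kcal/mol less 7.8 kcal/mol, that is -0.3 kcal/mol; at ωB97M-V/def2-TZVP the calculation gives -1.9 kcal/mol; 1.6 kcal/mol apart, outside the margin.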